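`COC(=O)OC/[C:2]([CH2:7]OC(=O)OC)=[O+:9]/[O-:5]>>COC(=O)OC/[C:2](=[CH:7]/OC(=O)OC)[O:9][OH:5]`

`CC/[C:2]([CH2:7]C)=[O+:9]/[O-:5]>>CC/[C:2](=[CH:7]/C)[O:9][OH:5]`

Each of the two reactions drawn here, read from left to right, is a 1,4-shift of a hydrogen from the syn alkyl group of a carbonyl oxide to its end oxygen.

The same five atoms do the work in the methoxycarbonyloxy member and in the methyl member: H7, C7, C2, O9 and O5. In both starting molecules C2 is double-bonded to O9, O9 carries the positive charge, and O5, at the end of the chain, carries the negative one. C2 also holds two carbon arms. C7 is the methylene carbon of one arm, joined directly to C2, and it bears H7.

Across the arrow, H7 moves from C7 to O5: the H7-O5 bond forms and the H7-C7 bond breaks. C7-C2 rises to a double bond and C2-O9 drops to a single bond. The two oxygens stay joined to each other, and the drawn charges are gone.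

The one group that changes stands on C7, an atom that loses a bond. The methoxycarbonyloxy member has a methoxycarbonyloxy group there, attached through oxygen, and the methyl member has a methyl group. Each reactant is symmetric about C2, and the other arm carries the same group on its own methylene carbon. No bond in that arm changes.

Each product is a vinyl hydroperoxide. C2 keeps O9, O5 now ends in H7, and C7 keeps the varied group and one hydrogen.

The kind of energy and the level stay the same throughout: electronic energy, at B3LYP-D3(BJ)/def2-SVP; either member's barrier starts from the reactant at its lowest located minimum; one set of geometries, from the gas phase, serves both media; gaps of 1.0 kcal/mol or less are left uncalled.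

In the gas phase, the methoxycarbonyloxy member has a barrier of 25.7 kcal/mol and the methyl member one of 18.8 kcal/mol, a gap of 6.9 kcal/mol with the methyl member as the lower.

In a conductor-like polarizable continuum model of toluene one finds a barrier of 26.7 kcal/mol for the methoxycarbonyloxy member and of 20.8 kcal/mol for the methyl member; the methyl member's is the lower by 5.9 kcal/mol.

Set against the gas phase, the conductor-like model of toluene moves the methoxycarbonyloxy member's barrier by +1.0 kcal/mol and the methyl member's by +2.0 kcal/mol; the methyl member's barrier less the methoxycarbonyloxy member's makes a gap of -6.9 kcal/mol before the change and of -5.9 kcal/mol after, a move of 1.0 kcal/mol.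

For the 82 pairs counted in this class, which 38 reactions make up, barriers move by 1.1 kcal/mol in the median, gaps by 0.4 kcal/mol, each taken without its sign; in eight of ten pairs the gap moves by 1.0 kcal/mol at most; of the 54 pairs whose gap is called in the gas phase, the order is kept in the conductor-like model of toluene by 48, turned round by none and too close to call for 6; the count holds this pair too.

For a further pair of this class, the gap in the gas phase carries over to the conductor-like model of toluene as it is, within 1.0 kcal/mol in eight cases of ten; against a gap's 0.4 kcal/mol, a barrier's own median move is 1.1 kcal/mol: twice as much or more; these numbers are on the change of medium alone, not on how true the continuum model is.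

With 1.0 kcal/mol, the move of this pair's gap lies within the 1.0 kcal/mol that eight of ten keep; the order of the two holds, with the methyl member the lower in the gas phase as in the conductor-like model of toluene.

How often such an estimate holds was counted on some computed cases of the class; for further cases it may hold less often.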